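As drawn, `COC(=O)c1ccc(/[N:5]=[C:6](\C)[N:1]=[N+:2]=[N-:9])cc1>>COC(=O)c1ccc(-[n:5]2[c:6](C)[n:1][n:2][n:9]2)cc1` has a methyl group on C6 and, on N5, a benzene ring that bears the methyl ester group at the position para to N5. As drawn, from left to right, this step is an azide-tetrazole ring closure.

The reactant is an imidoyl azide. N5 is its imine nitrogen, with two neighbours, the benzene ring and C6, and a double bond joins it to C6. C6 is joined by a single bond to N1, and N1, N2 and N9 make up the azide group, drawn with two double bonds in a row, a formal positive charge on the central atom N2 and a formal negative charge on the terminal atom N9.

The product is a tetrazole, a five-membered ring of four nitrogen atoms and one carbon atom, and it is drawn with no formal charges. New on the product side is N5-N9, the one bond that forms: the terminal nitrogen of the azide group joins the imine nitrogen and closes the ring. No connection between atoms is gone from the reactant. In a form of the product written with localised bonds, N5-C6 and N1-N2 drop to single bonds and C6-N1 rises to a double bond. N5 then has three neighbours, the benzene ring, C6 and N9, and N9 has two, N2 and N5. The methyl group and the benzene ring stand on neighbouring atoms of the new ring.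

Reaction energies are differences between the reactant and the product, each at its lowest located minimum; the geometries come from B3LYP-D3(BJ)/def2-SVP and stay the same at both levels; all energies are electronic energies in the gas phase. The reaction energy of this step is -9.8 kcal/mol at B3LYP/def2-SVP, -10.7 kcal/mol at B3LYP-D3(BJ)/def2-SVP: a shift of -0.9 kcal/mol. In this class, with 401 steps counted, the shift has its median at -0.8 kcal/mol; -1.2 kcal/mol to -0.3 kcal/mol holds eight of ten; this step, one of those counted, lies inside that span. On a further step of the class, the estimate of the reaction energy at B3LYP-D3(BJ)/def2-SVP is the value at B3LYP/def2-SVP less 0.8 kcal/mol, allowing 0.5 kcal/mol (how far that span reaches from its median); such a margin covers the move from one level to the other and says nothing of the error left at the second. For this step the rule yields -9.8 kcal/mol less 0.8 kcal/mol, that is -10.6 kcal/mol; at B3LYP-D3(BJ)/def2-SVP the calculation gives -10.7 kcal/mol, 0.1 kcal/mol away, inside the margin.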